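Start with the groups around the reacting atoms, and read them off this drawing: `[H]/N=[C:7](\[C:1](=O)O)[CH:6](C)[N:5](C)C>>C[CH:6]=[C:7]=N.C[N:5](C)[C:1](=O)O`. In this step a carbon-nitrogen bond forms, a carbon-carbon bond breaks, a carbon-nitrogen bond breaks and a carbon-carbon single bond becomes a double bond; the steps of its class, steps that start from one molecule, taken from two public data sets and computed anew, all share this pattern of bonds between the same elements. For the class it counts which bonds change and which of them share an atom, nothing else in the molecule; no member has more than 10 non-hydrogen atoms.

What do you see on the left? One molecule, `[H]/N=[C:7](\[C:1](=O)O)[CH:6](C)[N:5](C)C`, built on a chain of carbons. C7 carries a double bond to an imine nitrogen, and that nitrogen bears a hydrogen. C7 also holds a carboxylic acid group through C1, its carbonyl carbon, which bears the doubly bonded oxygen and the hydroxyl group. Next to C7 stands C6, a carbon with one hydrogen and one methyl group. C6 also holds N5, an amine nitrogen with two methyl groups of its own. Notice that N5 and C1 share no bond in the reactant: C7 and C6 stand between them.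

Which bonds change, then? C1-C7 breaks and C6-N5 breaks, N5-C1 forms, and C6-C7 rises to a double bond. At the saddle point the reacting atoms N5, C1, C7 and C6 form a ring of four atoms.

And what do you have on the right? Two molecules. In `C[N:5](C)[C:1](=O)O`, N5 now bears the carboxyl carbon C1 beside its two methyl groups. In `C[CH:6]=[C:7]=N`, C7 carries a double bond on each side, one to C6 and one to the nitrogen, and C6 bears a methyl group and a hydrogen.

Counted from the minimum at the reactant end of the path: electronic energies, gas phase, geometries from B3LYP-D3(BJ)/def2-SVP throughout. The barrier of this step: 68.0 kcal/mol at B3LYP-D3(BJ)/def2-SVP; 73.5 kcal/mol at ωB97M-V/def2-TZVP; the move, +5.5 kcal/mol. Among the 419 steps of its class computed alike the median move is +3.8 kcal/mol; between +0.7 kcal/mol and +7.7 kcal/mol lie eight of ten: this step lies inside that span. A median move of +3.8 kcal/mol against an allowance of 3.9 kcal/mol: on a next step of this class computed alike the median settles little; the barrier at B3LYP-D3(BJ)/def2-SVP with the median added came within that allowance of the barrier at ωB97M-V/def2-TZVP in eight of ten or more of these steps. If nothing is added, this step's barrier at B3LYP-D3(BJ)/def2-SVP is 5.5 kcal/mol off the one at ωB97M-V/def2-TZVP; the class's median added gives a sum of 71.8 kcal/mol, 1.7 kcal/mol away: within the allowance. This step belongs to the 419 steps counted.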